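`[H]/[N:8]=[C:1](\C)C=C.[H]/[N:5]=[CH:6]/[NH2:2]`

Two bonds have to be made and one broken: C1-N5 forms, N8-H2 forms, and N2-H2 breaks. What must a sceptic check in the drawn structures? In `[H]/[N:8]=[C:1](\C)C=C` and `[H]/[N:5]=[CH:6]/[NH2:2]`, H2 sits on N2; in `[H]/[N:2]=[CH:6]/[NH:5][C:1](C)([NH2:8])C=C`, it sits on N8. Three further bonds change with these: C1-N8 drops to a single bond, C6-N5 drops to a single bond, and N2-C6 rises to a double bond. At the saddle point the reacting atoms form a ring of six atoms.

Where does that saddle point come from? It and the minima on both sides were optimised at B3LYP-D3(BJ)/def2-SVP in the gas phase, and every other level here is a single point on those geometries. Two questions stay open: how high is the barrier, and how far does its number differ from level to level?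

Barriers are counted from the separated molecules; unless something else is named they are given in electronic energy, in the gas phase, at B3LYP-D3(BJ)/def2-SVP. For the height of the saddle point, the calculation finds a barrier of 11.5 kcal/mol in electronic energy above the separated molecules at B3LYP-D3(BJ)/def2-SVP in the gas phase.

Is that number tied to its level? The test begins with a single point that keeps the basis set. This single point gives a barrier of 17.7 kcal/mol in electronic energy above the separated molecules at B3LYP/def2-SVP//B3LYP-D3(BJ)/def2-SVP in the gas phase. Set against B3LYP-D3(BJ)/def2-SVP, B3LYP/def2-SVP//B3LYP-D3(BJ)/def2-SVP raises the barrier, counted from the separated molecules, by 6.2 kcal/mol, both in electronic energy in the gas phase.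

What happens with another functional and another basis set? Next in line is M06-2X/def2-TZVP. Its single point yields a barrier of 18.3 kcal/mol in electronic energy above the separated molecules at M06-2X/def2-TZVP//B3LYP-D3(BJ)/def2-SVP in the gas phase. Set against B3LYP-D3(BJ)/def2-SVP, M06-2X/def2-TZVP//B3LYP-D3(BJ)/def2-SVP raises the barrier, counted from the separated molecules, by 6.9 kcal/mol, both in electronic energy in the gas phase.

One level remains to be asked, with the basis set of the previous one. From this single point comes a barrier of 18.9 kcal/mol in electronic energy above the separated molecules at ωB97M-V/def2-TZVP//B3LYP-D3(BJ)/def2-SVP in the gas phase. Set against B3LYP-D3(BJ)/def2-SVP, ωB97M-V/def2-TZVP//B3LYP-D3(BJ)/def2-SVP raises the barrier, counted from the separated molecules, by 7.4 kcal/mol, both in electronic energy in the gas phase.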